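The reactant is an open chain of six carbon atoms with three carbon-carbon double bonds, a linearly conjugated triene whose central double bond carries an amino group and a vinyl group on the same carbon. The whole step is `C=C/[CH:7]=[C:9](/[CH:4]=C)[NH2:3]>>C=C[CH:7]([CH:4]=C)[C-:9]=[NH2+:3]`. In the product the two vinyl groups sit on one saturated carbon, and beside it stands a carbon drawn with a negative formal charge and a double bond to a positively charged nitrogen. As drawn, C7-C4 forms and C9-C4 breaks.

The Wiberg bond orders (IAO basis, at B3LYP-D3(BJ)/def2-SVP) of the bonds that change, each at the reactant end of the path, at the transition state and at the product end: C7-C4 0.01, 0.61, 1.00; C9-C4 1.07, 0.66, 0.02; C9-N3 1.16, 1.30, 1.70; C9-C7 1.60, 1.22, 0.99.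

C4 is the inner carbon of the migrating vinyl group, and it is joined to both ends of the former double bond in the three-membered ring of the transition state; at the transition state C7-C4, which forms, has gone through 61% of its change in bond order, the most among the bonds that form or break, and C9-C4, which breaks, through 39%, the least. Over the bonds that form or break (C7-C4 and C9-C4), and not over those that only change their order, the synchronicity at the transition state comes to 0.77; at 1 all of them would have gone through the same share of their change in bond order.

Atom by atom, the IAO charge, at B3LYP-D3(BJ)/def2-SVP, in e at the reactant end of the path, the transition state, the product end: N3 -0.48, -0.43, -0.33; C9 0.12, -0.08, -0.15; C4 -0.14, -0.08, -0.10; C7 -0.22, -0.09, -0.13.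

C9 is the carbon that bears the amino group and gives up the vinyl group, and on the way to the transition state C9 has become more negative by 0.20 e: the largest such shift among the labelled atoms. C7 is its neighbour in the chain, the carbon that carries one hydrogen and the other vinyl group and that receives C4, and on the way to the transition state C7 has become more positive by 0.13 e: the largest such shift among the labelled atoms. Reactant end of the path, transition state, product end: in that order, the sum of the Wiberg orders of the changing bonds that end at one atom: C9 (C9-C4, C9-N3 and C9-C7): 3.83, 3.18, 2.71, the transition state's neither the lowest nor the highest of the three by as much as 0.10; C7 (C7-C4 and C9-C7): 1.61, 1.83, 1.99, the transition state's neither the lowest nor the highest of the three by as much as 0.10.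

For the passage of the vinyl group from the amino-bearing carbon to its neighbour the calculation finds a 73.2 kcal/mol barrier in electronic energy above the minimum at the reactant end of the path at ωB97M-V/def2-TZVP//B3LYP-D3(BJ)/def2-SVP in the gas phase.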